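Before any energy is quoted, what sits on the atoms that react? The drawing says this: `Clc1cccc([N:7]=[N+:3]=[N-:6])c1.COC(=O)[CH:8]=[CH2:2]>>COC(=O)[C@@H:8]1[N:6]=[N:3][N:7](c2cccc(Cl)c2)[CH2:2]1`. N7 carries the benzene ring with its chlorine, N3 stands in the middle of the azide chain, and N6 is its bare end. On the alkene, C8 carries the ester group and C2 is a methylene end. As drawn, from left to right, this step is a 1,3-dipolar cycloaddition of an azide to an alkene. Which bonds must change? N7-C2 forms and N6-C8 forms, closing a ring of five atoms, while C2-C8 drops to a single bond and N7-N3 drops to a single bond.

What could anyone foresee from this alone? The forecaster reasoned that the ester group lowered the empty orbital of the alkene and made this pairing favorable. The forecaster reasoned that the chlorine pulled a little electron density from the azide, and that this raised the barrier slightly. A real barrier should remain, with no catalyst to help. The step should run downhill, with two pi bonds traded for two new sigma bonds.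

How high is the climb, then, and against what is it counted? Unless the sentence names something else, read every energy as electronic energy at ωB97M-V/def2-TZVP on geometries from B3LYP-D3(BJ)/def2-SVP in the gas phase and every barrier as measured from the separated molecules. The calculation finds a 16.2 kcal/mol barrier above the separated molecules, in electronic energy at ωB97M-V/def2-TZVP//B3LYP-D3(BJ)/def2-SVP in the gas phase. The blind forecast of 18.5 kcal/mol for the barrier in electronic energy above the separated molecules at ωB97M-V/def2-TZVP//B3LYP-D3(BJ)/def2-SVP in the gas phase came out 2.3 kcal/mol too high.

From where else can the count start? The two partners also form a complex, a minimum at the reactant end of the path. The climb from it is a 21.8 kcal/mol barrier above the complex of the two partners, in electronic energy at ωB97M-V/def2-TZVP//B3LYP-D3(BJ)/def2-SVP in the gas phase. How far apart do the two zeros lie? Counted from the complex of the two partners the barrier in electronic energy at B3LYP-D3(BJ)/def2-SVP in the gas phase is 7.9 kcal/mol higher than counted from the separated molecules. One caution: in a basis of this size each partner borrows the other's basis functions once the two are close, which lowers the complex and the transition state by a few kcal/mol against the separated molecules (basis-set superposition).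

What does the level alone do to the number? Keeping the structures of the saddle point and of the minima on both sides as B3LYP-D3(BJ)/def2-SVP gave them, the barrier in electronic energy above the separated molecules in the gas phase is 10.6 kcal/mol at B3LYP-D3(BJ)/def2-SVP, 9.4 kcal/mol at B3LYP-D3(BJ)/6-31G(d), 18.1 kcal/mol at ωB97X-D/def2-TZVP and 16.2 kcal/mol at ωB97M-V/def2-TZVP. How large is each shift against the level of the geometries? In electronic energy in the gas phase, the change from B3LYP-D3(BJ)/def2-SVP to B3LYP-D3(BJ)/6-31G(d)//B3LYP-D3(BJ)/def2-SVP lowers the barrier, counted from the separated molecules, by 1.2 kcal/mol. The shift can also carry the other sign: in electronic energy in the gas phase, the change from B3LYP-D3(BJ)/def2-SVP to ωB97X-D/def2-TZVP//B3LYP-D3(BJ)/def2-SVP raises the barrier, counted from the separated molecules, by 7.5 kcal/mol.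

Does a surrounding medium matter? The barrier, counted from the separated molecules, moves by 0.7 kcal/mol on the way from the gas phase into a conductor-like polarizable continuum model of acetonitrile, at B3LYP-D3(BJ)/def2-SVP, in electronic energy: the two values count as about the same. With a second model of that medium, the barrier, counted from the separated molecules, moves by 0.9 kcal/mol on the way from the gas phase into the SMD (solvation model based on density) continuum model of acetonitrile, at B3LYP-D3(BJ)/def2-SVP, in electronic energy: the two values count as about the same. A second solvent comes next: the barrier, counted from the separated molecules, moves by 0.4 kcal/mol on the way from the gas phase into a conductor-like polarizable continuum model of toluene, at B3LYP-D3(BJ)/def2-SVP, in electronic energy: the two values count as about the same. Its other model remains: the barrier, counted from the separated molecules, moves by 1.0 kcal/mol on the way from the gas phase into the SMD (solvation model based on density) continuum model of toluene, at B3LYP-D3(BJ)/def2-SVP, in electronic energy: the two values count as about the same.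

Where does the step lead? The whole step comes to a reaction energy of -28.7 kcal/mol between the separate, relaxed molecules of the two sides, in electronic energy at ωB97M-V/def2-TZVP//B3LYP-D3(BJ)/def2-SVP in the gas phase. The blind forecast of -31.0 kcal/mol for the reaction energy in electronic energy between the separate, relaxed molecules of the two sides at ωB97M-V/def2-TZVP//B3LYP-D3(BJ)/def2-SVP in the gas phase came out 2.3 kcal/mol too low. The path has a reaction energy of -23.1 kcal/mol between the minima at the two ends of the path, in electronic energy at ωB97M-V/def2-TZVP//B3LYP-D3(BJ)/def2-SVP in the gas phase. The same ends give a reaction energy of -18.4 kcal/mol between the minima at the two ends of the path, in electronic energy at B3LYP-D3(BJ)/def2-SVP in the gas phase.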